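What sits on the reacting atoms? The reaction as drawn is `O=[N+]([O-])c1ccc([C:2]#[N+:8][CH2-:6])cc1.C=[C:1]=[CH2:9]>>C=[C:1]1[CH2:6][N:8]=[C:2](c2ccc([N+](=O)[O-])cc2)[CH2:9]1`. C2 bears a phenyl ring with a nitro group in the para position and is bonded to N8, which carries a formal positive charge. N8 in turn bears the methylene end C6, with a formal negative charge. The other molecule, `C=[C:1]=[CH2:9]`, bears no group at all: C1 is its central carbon and C9 one of its two terminal carbons. What must change? C2-C9 forms, and C6-C1 forms. C2-N8 drops from a triple to a double bond, C9-C1 drops to a single bond, and C1 keeps its double bond to the third carbon. The product `C=C1CN=C(c2ccc([N+](=O)[O-])cc2)C1` has a five-membered ring. The step drawn here, read from left to right, is a 1,3-dipolar cycloaddition of a nitrile ylide to an alkene.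

What can be judged from these structures alone? The forecaster expected a very reactive dipole. It reasoned that the nitroaryl group would tame that dipole only a little. The forecaster judged that C1 should be the electrophilic site for the nucleophilic C6. It thought this pairing would help keep the barrier low. The forecaster expected a strongly negative reaction energy. It reasoned that a high-energy ylide and a cumulated double bond would be exchanged for new sigma bonds. It assumed that nitroaryl stabilization of the ylide would trim this drive only slightly.

How high is the climb, then? Every number needs a setting, and here that is the setting, unless another is named: electronic energy, ωB97M-V/def2-TZVP//B3LYP-D3(BJ)/def2-SVP, the gas phase, with a barrier measured from the separated molecules. The calculation arrives at a barrier that comes to 9.7 kcal/mol in electronic energy above the separated molecules at ωB97M-V/def2-TZVP//B3LYP-D3(BJ)/def2-SVP in the gas phase. The blind forecast of 8.0 kcal/mol for the barrier in electronic energy above the separated molecules at ωB97M-V/def2-TZVP//B3LYP-D3(BJ)/def2-SVP in the gas phase came out 1.7 kcal/mol too low, which counts as a hit.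

Where else can the count start? The minimum at the reactant end of the path is a starting point of its own. That start yields a barrier that comes to 13.4 kcal/mol in electronic energy above the complex of the two partners at ωB97M-V/def2-TZVP//B3LYP-D3(BJ)/def2-SVP in the gas phase.

How far apart do the two zeros lie on the geometries' own method? Counted from the complex of the two partners the barrier in electronic energy at B3LYP-D3(BJ)/def2-SVP in the gas phase is 5.0 kcal/mol higher than counted from the separated molecules. Keep basis-set superposition in mind: with a double-zeta basis, partners that sit close use each other's basis functions, so the complex and the saddle point both come out a few kcal/mol too low relative to the separated molecules.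

What happens to the barrier when only the method changes? One set of structures, the saddle point and the minima on both sides as optimised at B3LYP-D3(BJ)/def2-SVP, gives a barrier in electronic energy above the separated molecules in the gas phase of 6.8 kcal/mol at B3LYP-D3(BJ)/def2-SVP, 11.4 kcal/mol at B3LYP/6-31G(d), 8.3 kcal/mol at B3LYP-D3(BJ)/def2-TZVP, 9.9 kcal/mol at ωB97X-D/6-311+G(d,p) and 9.7 kcal/mol at ωB97M-V/def2-TZVP. Each of these can also be held against the method that made the geometries. First, with B3LYP-D3(BJ)/def2-SVP as the reference, B3LYP/6-31G(d)//B3LYP-D3(BJ)/def2-SVP gives a barrier, counted from the separated molecules, that is 4.6 kcal/mol higher, in electronic energy in the gas phase. Next, with B3LYP-D3(BJ)/def2-SVP as the reference, B3LYP-D3(BJ)/def2-TZVP//B3LYP-D3(BJ)/def2-SVP gives a barrier, counted from the separated molecules, that is 1.5 kcal/mol higher, in electronic energy in the gas phase. Last, with B3LYP-D3(BJ)/def2-SVP as the reference, ωB97X-D/6-311+G(d,p)//B3LYP-D3(BJ)/def2-SVP gives a barrier, counted from the separated molecules, that is 3.1 kcal/mol higher, in electronic energy in the gas phase.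

One question remains: where does the step lead? The path has a reaction energy that comes to -85.7 kcal/mol in electronic energy between the minima at the two ends of the path at ωB97M-V/def2-TZVP//B3LYP-D3(BJ)/def2-SVP in the gas phase. The geometries' own method has a reaction energy that comes to -78.3 kcal/mol in electronic energy between the minima at the two ends of the path at B3LYP-D3(BJ)/def2-SVP in the gas phase. The two sides show a reaction energy that comes to -89.4 kcal/mol in electronic energy between the separate, relaxed molecules of the two sides at ωB97M-V/def2-TZVP//B3LYP-D3(BJ)/def2-SVP in the gas phase. The blind forecast of -58.0 kcal/mol for the reaction energy in electronic energy between the separate, relaxed molecules of the two sides at ωB97M-V/def2-TZVP//B3LYP-D3(BJ)/def2-SVP in the gas phase came out 31.4 kcal/mol too high.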